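Look at the groups around the reacting atoms in the reaction as drawn: `CCOc1ccc[n:2]c1.C=C[CH2:8][Cl:9]>>C=C[CH2:8][n+:2]1cccc(OCC)c1.[Cl-:9]`. What sits next to them? N2 is the nitrogen of a six-membered ring, and both its neighbours are ring carbons bearing hydrogen. The ethoxy group stands on the ring carbon two bonds from N2. C8 is a methylene carbon that carries Cl9 on one side and a vinyl group on the other. Now compare the two sides of the arrow. N2-C8 forms, C8-Cl9 breaks, the ring nitrogen carries a positive formal charge on the right, and chloride stands there as an anion.

The step drawn here, read from left to right, is a Menshutkin-type alkylation of an azine at nitrogen by an alkyl halide.

What should you expect from the structures alone? The forecaster reasoned that the vinyl group next to C8 would conjugate with the reacting centre and lower the barrier. It reasoned that the ethoxy group could pass no lone pair to N2 from its position. The forecaster thought that its inductive pull would slightly weaken the nitrogen as a nucleophile. The forecaster expected a barrier typical of a pyridine with an activated primary halide in a polar solvent. That barrier should lie below the value for a simple alkyl chloride. And the other end of the step? The forecaster argued that the medium would largely pay for separating the charges because it should solvate the small chloride and the delocalized cation well. The forecaster expected the step to run downhill in electronic energy.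

So how high is the barrier? What follows is electronic energy at ωB97M-V/def2-TZVP on geometries from B3LYP-D3(BJ)/ma-def2-SVP (with p functions on hydrogen) in a conductor-like polarizable continuum model of acetonitrile wherever nothing else is named, with each barrier counted from the separated molecules; the geometries were optimised in that medium too. The calculation finds a 17.8 kcal/mol barrier in electronic energy above the separated molecules at ωB97M-V/def2-TZVP//B3LYP-D3(BJ)/ma-def2-SVP (with p functions on hydrogen) in a conductor-like polarizable continuum model of acetonitrile.

The blind forecast of 20.0 kcal/mol for the barrier in electronic energy above the separated molecules at ωB97M-V/def2-TZVP//B3LYP-D3(BJ)/ma-def2-SVP (with p functions on hydrogen) in a conductor-like polarizable continuum model of acetonitrile lies 2.2 kcal/mol over the calculated value.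

Is that the one number you can quote for this saddle point? You can walk through the other kinds of energy one at a time. Zero-point energy comes next, with an 18.0 kcal/mol barrier in electronic energy with zero-point energy above the separated molecules at ωB97M-V/def2-TZVP//B3LYP-D3(BJ)/ma-def2-SVP (with p functions on hydrogen) in a conductor-like polarizable continuum model of acetonitrile. And enthalpy? Here you meet an 18.3 kcal/mol barrier in enthalpy above the separated molecules at ωB97M-V/def2-TZVP//B3LYP-D3(BJ)/ma-def2-SVP (with p functions on hydrogen) in a conductor-like polarizable continuum model of acetonitrile.

What about free energy? It is the quantity that enters a rate expression: what it costs to reach the saddle point from the starting molecules once thermal motion is counted. The harmonic treatment gives you a 28.7 kcal/mol barrier in free energy (harmonic, 1 atm) above the separated molecules at ωB97M-V/def2-TZVP//B3LYP-D3(BJ)/ma-def2-SVP (with p functions on hydrogen) in a conductor-like polarizable continuum model of acetonitrile. Now treat the low modes differently, and you arrive at a 30.2 kcal/mol barrier in free energy (low modes after Grimme, 1 atm) above the separated molecules at ωB97M-V/def2-TZVP//B3LYP-D3(BJ)/ma-def2-SVP (with p functions on hydrogen) in a conductor-like polarizable continuum model of acetonitrile. The standard state is the remaining switch. Back in the harmonic treatment, you now read a 26.8 kcal/mol barrier in free energy (harmonic, 1 M) above the separated molecules at ωB97M-V/def2-TZVP//B3LYP-D3(BJ)/ma-def2-SVP (with p functions on hydrogen) in a conductor-like polarizable continuum model of acetonitrile. The low-mode treatment at that state gives a 28.3 kcal/mol barrier in free energy (low modes after Grimme, 1 M) above the separated molecules at ωB97M-V/def2-TZVP//B3LYP-D3(BJ)/ma-def2-SVP (with p functions on hydrogen) in a conductor-like polarizable continuum model of acetonitrile.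

Where does the step lead? The calculation reports a reaction energy in electronic energy between the minima at the two ends of the path at B3LYP-D3(BJ)/ma-def2-SVP (with p functions on hydrogen) in a conductor-like polarizable continuum model of acetonitrile that comes to -23.1 kcal/mol. Next comes a reaction energy in electronic energy between the minima at the two ends of the path at ωB97M-V/def2-TZVP//B3LYP-D3(BJ)/ma-def2-SVP (with p functions on hydrogen) in a conductor-like polarizable continuum model of acetonitrile that comes to -15.4 kcal/mol. The step ends with a reaction energy in electronic energy between the separate, relaxed molecules of the two sides at ωB97M-V/def2-TZVP//B3LYP-D3(BJ)/ma-def2-SVP (with p functions on hydrogen) in a conductor-like polarizable continuum model of acetonitrile that comes to -10.3 kcal/mol.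

The blind forecast of -10.0 kcal/mol for the reaction energy in electronic energy between the separate, relaxed molecules of the two sides at ωB97M-V/def2-TZVP//B3LYP-D3(BJ)/ma-def2-SVP (with p functions on hydrogen) in a conductor-like polarizable continuum model of acetonitrile lies 0.3 kcal/mol over the calculated value and counts as a hit.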